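The forecaster could see the structures and the bonds that change, and it could see no number of the calculation. The step as drawn runs `CC(C)(C)O[C:1]1=[CH:5][C@H:3]([SiH3:2])[CH:6]=[CH:8]1>>CC(C)(C)O[C:1]1=[CH:8][C@@H:6]([SiH3:2])[CH:3]=[CH:5]1`. Both sides hold a ring of five carbon atoms, in the order C1, C5, C3, C6, C8, with a tert-butoxy group on C1. On the left the silyl group is bonded to C3, and on the right to C6. The drawing therefore asks for this: Si2-C3 breaks and Si2-C6 forms. C3-C5 rises to a double bond, and C8-C1 rises to a double bond. C6-C8 drops to a single bond, and C1-C5 drops to a single bond.

As drawn, from left to right, this step is a [1,5]-sigmatropic shift of a silyl group around a cyclopentadiene ring.

What must anyone decide from this much alone? Three things: how long the two bonds to silicon are at the saddle point, where that saddle point lies between the two ends, and what its height is.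

The forecaster reasoned that reactant and product are one compound with the stereocentre relabelled. It concluded that the transition state should be central with silicon bridging C3 and C6 equally. The forecaster assumed that each partial bond to silicon should be stretched beyond a normal silicon-carbon single bond. It inferred that the two distances should be identical by symmetry. The forecaster reasoned that a large, polarisable silicon should tolerate the bridged arrangement well. It expected a barrier beneath those of the corresponding hydrogen or carbon shifts. The forecaster also expected the alkoxy group on C1 to help keep the barrier down.

Start with the distances, since those can be checked one bond at a time. What does the bond that breaks look like? The optimised reactant has an Si2-C3 distance of 1.92 Å at the reactant end of the path. The saddle point has an Si2-C3 distance of 2.15 Å at the transition state. The forecast of 2.19 Å for Si2-C3 came out 0.04 Å too long, which counts as a hit.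

And the bond that forms? The computed path has an Si2-C6 distance of 1.91 Å at the product end of the path, and the saddle point has an Si2-C6 distance of 2.17 Å at the transition state. The forecast of 2.19 Å for Si2-C6 came out 0.02 Å too long, which counts as a hit.

Are the two distances really a pair? Si2-C6 at the transition state, 2.17 Å, and Si2-C3, 2.15 Å, are about the same.

Distances alone leave open how much of each bond is present, so a second measure is needed. By bond order is meant the Wiberg bond order in the IAO basis, by charge the IAO charge, at B3LYP-D3(BJ)/def2-SVP. The saddle point carries Si2-C6 with a bond order of 0.43 at the transition state and Si2-C3 with a bond order of 0.44. Si2-C6 has covered 49% of the way to its product bond order, and Si2-C3 has covered 48% of the way to its product bond order. The two forming and breaking bonds have made 49% of their change in bond order on average, with a synchronicity of 0.99 at the transition state.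

The ring has to be asked as well, for four of its bonds change order. There the calculation has C3-C5 with a bond order of 1.34 at the transition state and C8-C1 with a bond order of 1.37. The other pair stands at C6-C8 with a bond order of 1.33 and C1-C5 with a bond order of 1.37.

On the shape of the saddle point, the blind forecast that the transition state would be central holds: the saddle point is central. Is anything hiding between the two ends? The path has a single stage.

What happens to the charges on the three atoms involved? The migrating atom shows a charge of 0.65 e on Si2 at the reactant end of the path and a charge of 0.66 e on Si2 at the transition state. The carbon it leaves shows a charge of -0.35 e on C3 at the reactant end of the path and a charge of -0.24 e on C3 at the transition state. The carbon it reaches shows a charge of -0.16 e on C6 at the reactant end of the path and a charge of -0.23 e on C6 at the transition state.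

That leaves the height, and a height means nothing until its terms are fixed. Unless something else is named, an energy here is an electronic energy with zero-point energy at ωB97M-V/def2-TZVP on geometries from B3LYP-D3(BJ)/def2-SVP in the gas phase, and a barrier is counted from the reactant at its lowest located minimum.

Do the two ends differ in energy? The calculation has a reaction energy of 0.0 kcal/mol in electronic energy with zero-point energy between the separate, relaxed molecules of the two sides at ωB97M-V/def2-TZVP//B3LYP-D3(BJ)/def2-SVP in the gas phase.

Does a surrounding medium matter for the climb? Going from the gas phase to the SMD (solvation model based on density) continuum model of toluene at B3LYP-D3(BJ)/def2-SVP, in electronic energy, moves the barrier, counted from the reactant at its lowest located minimum, by 0.2 kcal/mol, which counts as about the same. Going from the gas phase to the SMD (solvation model based on density) continuum model of acetonitrile at B3LYP-D3(BJ)/def2-SVP, in electronic energy, moves the barrier, counted from the reactant at its lowest located minimum, by 0.6 kcal/mol, which counts as about the same.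

How high, then, is the saddle point, and how much hangs on the functional? Keeping the structures of the saddle point and of the minima on both sides as B3LYP-D3(BJ)/def2-SVP gave them, the barrier in electronic energy with zero-point energy above the reactant at its lowest located minimum in the gas phase is 16.1 kcal/mol at B3LYP-D3(BJ)/def2-SVP, 16.5 kcal/mol at B3LYP/6-31G(d), 16.1 kcal/mol at B3LYP-D3(BJ)/def2-TZVP, 13.8 kcal/mol at PBE0-D3(BJ)/def2-SVP and 15.1 kcal/mol at ωB97M-V/def2-TZVP. The blind forecast of 14.0 kcal/mol for the barrier in electronic energy with zero-point energy above the reactant at its lowest located minimum at ωB97M-V/def2-TZVP//B3LYP-D3(BJ)/def2-SVP in the gas phase came out 1.1 kcal/mol too low, which counts as a hit.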